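`CC[C@H:3]1C[N:5]1C`

You have an ethyl group on C3 and a methyl group on N5 in the step as drawn, `CC[C@H:3]1C[N:5]1C>>CC[C-:3]1C[NH+:5]1C`. The steps classed with this one are steps that start from one molecule, taken from two public data sets and computed anew; they share one pattern of bonds with it: a hydrogen-nitrogen bond forms and a carbon-hydrogen bond breaks. In the steps of one class the same bonds change and the same ones share an atom; the members have at most 9 non-hydrogen atoms. What is the reactant? It is an aziridine, a three-membered ring of one nitrogen and two carbons, and it carries a formal charge on none of its atoms. N5 is the ring nitrogen, a neutral atom with three single bonds: to C3, to the methylene carbon of the ring and to its methyl group. C3 is the substituted ring carbon, and its four bonds go to N5, to that same methylene carbon, to the ethyl group and to H3. It is drawn as a stereocentre, with H3 as one of its four different substituents. Where do the two reacting atoms stand relative to each other? They are neighbours, joined directly by a ring bond, so the hydrogen passes between two atoms that are bonded to each other. Which bonds change? C3-H3 breaks and N5-H3 forms. And what is new in the product? N5 now bears the former H3 and a formal positive charge, and C3 bears a formal negative charge in place of H3. Barriers from the minimum at the reactant end of the path, in electronic energy, in the gas phase, on geometries optimised at B3LYP-D3(BJ)/def2-SVP. From B3LYP-D3(BJ)/def2-SVP to ωB97M-V/def2-TZVP this step's barrier goes from 78.1 kcal/mol to 75.9 kcal/mol: by -2.2 kcal/mol. Of its class 223 steps are computed alike: for them that move has a median of -0.8 kcal/mol, and eight of ten lie between -2.2 kcal/mol and +1.9 kcal/mol: this step lies at the lower edge of that span. Here the allowance outweighs the class's median move, -0.8 kcal/mol; for a next step of this class computed alike, add the class's median to its barrier at B3LYP-D3(BJ)/def2-SVP and allow 2.7 kcal/mol either way for the barrier at ωB97M-V/def2-TZVP: of the steps counted, eight of ten or more bear that out. Left as it stands, this step's 78.1 kcal/mol at B3LYP-D3(BJ)/def2-SVP lies 2.2 kcal/mol from its barrier at ωB97M-V/def2-TZVP; the class's median added gives a sum of 77.3 kcal/mol, 1.4 kcal/mol away: within the allowance. This step belongs to the 223 steps counted.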